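How can one saddle point have more than one barrier?

Let us begin with the molecule and leave the energies for a moment. The reaction as drawn is `C[C@@:8]1(C(F)F)[CH:4]=[CH:2][O:3]1>>C/[C:8](C(F)F)=[CH:4]/[CH:2]=[O:3]`. The reactant holds a four-membered ring with one oxygen in it. C8 carries a methyl group and a difluoromethyl group, and it is bonded to O3 and C4 in the ring. C4 and C2 each carry one hydrogen and are joined by the ring's double bond, and O3 links C2 back to C8. Now compare the two sides. O3-C8 breaks. O3-C2 rises to a double bond, C4-C8 rises to a double bond, and C2-C4 drops to a single bond. The methyl and difluoromethyl groups stay on C8 throughout.

As drawn, from left to right, this step is a four-electron ring opening of a 2H-oxete.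

A barrier is a difference between two energies, so a quoted number carries its zero and its level with it. That gives us three questions. How high is the barrier for this step? From which point is it counted? What becomes of it when the level changes and the geometries stay as they are?

What follows is electronic energy at ωB97M-V/def2-TZVP on geometries from B3LYP-D3(BJ)/def2-SVP in the gas phase wherever nothing else is named, with each barrier counted from the reactant at its lowest located minimum. For this step the calculation gives a barrier in electronic energy above the reactant at its lowest located minimum at ωB97M-V/def2-TZVP//B3LYP-D3(BJ)/def2-SVP in the gas phase that comes to 27.7 kcal/mol.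

As drawn, one molecule goes to one molecule, so the question of the zero comes down to which minimum of that molecule is meant. The path has a starting point of its own at its reactant end. Taken from that point, the step has a barrier in electronic energy above the minimum at the reactant end of the path at ωB97M-V/def2-TZVP//B3LYP-D3(BJ)/def2-SVP in the gas phase that comes to 27.7 kcal/mol.

Next, keep the structures and change only the way their energies are evaluated. With the saddle point and the minima on both sides kept as optimised at B3LYP-D3(BJ)/def2-SVP, the barrier in electronic energy above the reactant at its lowest located minimum in the gas phase comes to 24.8 kcal/mol at B3LYP-D3(BJ)/def2-SVP, 22.6 kcal/mol at B3LYP-D3(BJ)/def2-TZVP, 27.6 kcal/mol at ωB97X-D/6-311+G(d,p), 27.9 kcal/mol at ωB97X-D/def2-TZVP and 27.7 kcal/mol at ωB97M-V/def2-TZVP.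

Each of these can also be held against the level that produced the geometries. Set against B3LYP-D3(BJ)/def2-SVP, B3LYP-D3(BJ)/def2-TZVP//B3LYP-D3(BJ)/def2-SVP lowers the barrier, counted from the reactant at its lowest located minimum, by 2.2 kcal/mol, both in electronic energy in the gas phase. On the same footing, set against B3LYP-D3(BJ)/def2-SVP, ωB97X-D/6-311+G(d,p)//B3LYP-D3(BJ)/def2-SVP raises the barrier, counted from the reactant at its lowest located minimum, by 2.9 kcal/mol, both in electronic energy in the gas phase. The last comparison runs the same way: set against B3LYP-D3(BJ)/def2-SVP, ωB97X-D/def2-TZVP//B3LYP-D3(BJ)/def2-SVP raises the barrier, counted from the reactant at its lowest located minimum, by 3.2 kcal/mol, both in electronic energy in the gas phase.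

Where does the step lead? It ends at `C/C(=C/C=O)C(F)F`. The step has a reaction energy in electronic energy between the minima at the two ends of the path at ωB97M-V/def2-TZVP//B3LYP-D3(BJ)/def2-SVP in the gas phase that comes to -19.5 kcal/mol. The calculation also returns a reaction energy in electronic energy between the minima at the two ends of the path at B3LYP-D3(BJ)/def2-SVP in the gas phase that comes to -24.9 kcal/mol.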